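`N#C/[CH:3]=[CH:6]/[CH:8]=[CH2:5].C1CC[C:7](=[S:4])CC1`

Two bonds have to be made: C3-C7 and C5-S4, in the step `N#C/[CH:3]=[CH:6]/[CH:8]=[CH2:5].C1CC[C:7](=[S:4])CC1>>N#C[C@H:3]1[CH:6]=[CH:8][CH2:5][S:4][C:7]12CCCCC2`. Nothing is cut outright. I go through the rest of the chain. C3 carries the cyano group and ends up bonded to C7. C7 is the thiocarbonyl carbon of the cyclohexane ring, and S4 is its sulfur. C3-C6 drops to a single bond. C8-C5 drops to a single bond. C6-C8 rises to a double bond. C7-S4 drops to a single bond. I count the new ring: C3, C6, C8, C5, S4, C7. That makes six atoms, and C7 now belongs to two rings.

As drawn, from left to right, this step is a hetero-Diels-Alder reaction of a diene with a thiocarbonyl compound.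

Now I need a height. The saddle point and the minima on both sides were optimised at B3LYP-D3(BJ)/def2-SVP in the gas phase. Every other level here is a single point on those geometries. I put two questions. How high is the barrier at the geometry's own level? What do the other levels give for this same saddle point?

I fix the convention before any energy: unless something else is named, an energy here is an electronic energy at B3LYP-D3(BJ)/def2-SVP in the gas phase and a barrier is counted from the separated molecules. The calculation gives a barrier of 5.4 kcal/mol at B3LYP-D3(BJ)/def2-SVP in the gas phase, in electronic energy, above the separated molecules. I keep the geometries and take the single points in turn, one basis set after the other. One of them yields a barrier of 12.7 kcal/mol at ωB97X-D/6-311+G(d,p)//B3LYP-D3(BJ)/def2-SVP in the gas phase, in electronic energy, above the separated molecules. The other returns a barrier of 13.2 kcal/mol at ωB97X-D/def2-TZVP//B3LYP-D3(BJ)/def2-SVP in the gas phase, in electronic energy, above the separated molecules.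

The barrier is one end of the matter. What about the reaction energy? I write it down for the same three levels, in the same order. The step comes with a -30.2 kcal/mol reaction energy at B3LYP-D3(BJ)/def2-SVP in the gas phase, in electronic energy, between the separate, relaxed molecules of the two sides. Next stands a -32.1 kcal/mol reaction energy at ωB97X-D/6-311+G(d,p)//B3LYP-D3(BJ)/def2-SVP in the gas phase, in electronic energy, between the separate, relaxed molecules of the two sides. The remaining single point yields a -31.0 kcal/mol reaction energy at ωB97X-D/def2-TZVP//B3LYP-D3(BJ)/def2-SVP in the gas phase, in electronic energy, between the separate, relaxed molecules of the two sides.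

Back to the saddle point. I set each single point against the geometry's own level, in the order I used before. In electronic energy in the gas phase, the change from B3LYP-D3(BJ)/def2-SVP to ωB97X-D/6-311+G(d,p)//B3LYP-D3(BJ)/def2-SVP raises the barrier, counted from the separated molecules, by 7.3 kcal/mol. In electronic energy in the gas phase, the change from B3LYP-D3(BJ)/def2-SVP to ωB97X-D/def2-TZVP//B3LYP-D3(BJ)/def2-SVP raises the barrier, counted from the separated molecules, by 7.8 kcal/mol.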